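Facing `c1cc(C(C)(C)C)ccc1-n1nc2c(SCC2)[c:9]1[O-:8].C([CH2:5][Br:6])=C>>c12CCSc2[c:9](n(n1)-c1ccc(C(C)(C)C)cc1)[O:8][CH2:5]C=C.[Br-:6]`, the forecaster thought that O8 would attack C5 from the rear and expel bromide. The change drawn is a displacement of halide from an alkyl halide by an aryloxide. As drawn, O8-C5 forms and C5-Br6 breaks. The substrate has two fused five-membered rings, one holding two nitrogens and the other holding sulfur, and an aryl group with a tert-butyl substituent stands on nitrogen. O8 bears the formal negative charge and is bonded to C9. In the allyl bromide, C5 carries Br6 and is bonded to the vinyl group.

The forecaster reasoned that O8 would not be a hard, localised alkoxide. It expected the charge to spread over C9, the ring nitrogens and the carbon bearing sulfur, and it thought that the aryl group and the sulfur would stabilise that charge further. O8 should behave like a phenoxide or enolate oxygen. The forecaster argued that O8 would have to give up some of this spreading to bond, and it expected the barrier to go up on that account. Against that, the vinyl group next to C5 should help the transition state through overlap of its pi system with the two changing bonds. Bromide was thought to be an excellent leaving group. The forecaster expected a clearly exergonic step. It reasoned that the partners would be tightly bound before reaction, and it expected a genuine barrier above that bound state. The forecaster judged the height of the barrier from these opposing effects. It expected C5-Br6 to be stretched beyond its usual length at the saddle point. It reasoned that O8-C5 would be long there, given a weakly basic oxygen and an exergonic step.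

OrbMol v2 (a neural network potential) yielded the energies and coordinates. Gas-phase free energy (298 K, 1 atm, low modes after Grimme) is meant, measured from the partners' complex, if nothing else is said. For this step the calculation gives a 16.5 kcal/mol barrier. The blind guess of 11.0 kcal/mol for the barrier lies 5.5 kcal/mol under the calculated value. The barrier comes from one initial conformer.

For the saddle point itself, bond orders (Wiberg) and charges come from GFN2-xTB. The two changing bonds there show a bond order of 0.31 for O8-C5 in the transition state and a bond order of 0.41 for C5-Br6. On the ring side of O8 stands a bond order of 1.32 for C9-O8. Between the partners, the substrate has given up charge at the saddle point, and the allyl bromide has taken up charge at the saddle point.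

The new bond to oxygen comes next. The product has O8-C5 measuring 1.45 Å at the end of the path, and the computed saddle point shows O8-C5 measuring 2.01 Å in the transition structure. The forecast of 2.03 Å for O8-C5 is 0.02 Å longer than the calculated value.

The bond to bromine remains. The reactant shows C5-Br6 measuring 1.98 Å at the path's reactant end, and the saddle point shows a C5-Br6 length of 2.55 Å in the transition state. The forecast of 2.36 Å for C5-Br6 is 0.19 Å shorter than the calculated value. The potential aims to copy ωB97M-V in def2-TZVPD.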